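Read as drawn, the step is `[H]/N=N\[C:3](C)=[N:4]\[NH:2][C:9](C)=O>>[H]/N=N\[C:3](C)=[N+:4](/[C:9](C)=O)[NH-:2]`. What is called its class here: steps of two public data sets, computed anew, whose bonds form, break and change in order between the same elements and in the same pattern as this one's.

What stands on the reacting atoms in the reactant? N2 carries one hydrogen and an acetyl group, whose carbonyl carbon is C9. C9 bears a methyl group and a doubly bonded oxygen besides its bond to N2. On its other side, N2 is joined by a single bond to N4, so the two nitrogens are neighbours. N4 carries no hydrogen and has a double bond to C3. C3 bears a methyl group and a diazenyl group, a nitrogen-nitrogen double bond that ends in a hydrogen.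

What kind of molecule is this? It is an open chain with no ring: an acetyl hydrazone whose imine carbon, C3, holds the methyl and diazenyl groups. It has no formal charges.

Which bonds change? One bond forms and one breaks. C9-N4 forms and N2-C9 breaks, so the acetyl group passes from N2 to the neighbouring N4. The carbonyl oxygen and the methyl group stay on C9 throughout. The two nitrogens stay bonded to each other, and the hydrogen stays on N2. C3-N4 is drawn as a double bond on both sides of the arrow, and the methyl and diazenyl groups on C3 are drawn alike on both sides.

What is new in the product? The new bond joins N4 to the acetyl carbon. N4 now bears three neighbours and a formal positive charge. N2 has the hydrogen as its one substituent beyond N4 and bears a formal negative charge, so the product is a neutral molecule with two formal charges on adjacent nitrogens.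

Geometries from B3LYP-D3(BJ)/def2-SVP; on them electronic energies in the gas phase, barriers from the minimum at the reactant end of the path. This step's barrier is 59.9 kcal/mol at B3LYP/def2-SVP and 59.2 kcal/mol at B3LYP-D3(BJ)/def2-SVP: it moves by -0.7 kcal/mol. That move has a median of +0.3 kcal/mol in its class (59 steps computed alike) and runs from -0.6 kcal/mol to +0.7 kcal/mol in eight of ten: this step lies under the lower end of that span. A small median move, +0.3 kcal/mol: what counts on a next step of this class computed alike is the allowance, 0.9 kcal/mol around the barrier at B3LYP/def2-SVP with the median added: it held in eight of ten or more of these steps. This step's own sum, 60.2 kcal/mol, misses its barrier at B3LYP-D3(BJ)/def2-SVP by 1.0 kcal/mol: more than the allowance; taken as it is, the barrier at B3LYP/def2-SVP misses that at B3LYP-D3(BJ)/def2-SVP by 0.7 kcal/mol; this step is one of the 59 steps counted.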